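Student: How do I think through this step from the drawn structures? `CC[C@H]([OH:4])C#CCO.c1cc(cc[n+:7]1[C:6](=O)C(C)C)N1CCCC1.[O-:9]C(=O)C(C)C>>CC[C@H]([O:4][C:6](=O)C(C)C)C#CCO.C([OH:9])(=O)C(C)C.c1cc(N2CCCC2)cc[n:7]1`

Tutor: Where does H4 sit at the saddle point, on O4 or on O9? In kind, the step is an acyl transfer from an acyl pyridinium ion to an alcohol, with a carboxylate taking the proton. Take the drawing atom by atom. The substrate carries two hydroxyl groups, and only the one on the stereocentre is labelled. Its oxygen, O4, bears H4 and stands on a carbon with an ethyl group and an alkyne beside it. C6 is a carbonyl carbon with an isopropyl group, and it is bonded to N7, the ring nitrogen with the formal plus charge. The pyrrolidine nitrogen is bonded to the ring carbon opposite N7. O9 belongs to the isobutyrate and carries the formal minus charge.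

Now compare the two sides. In the products O4 is bonded to C6, the former H4 is bonded to O9, and N7 is a neutral ring nitrogen. O4-C6 and H4-O9 form; C6-N7 and O4-H4 break. How long is each of these bonds at the transition state, and how much bonding does each keep there?

For the bonds that break, the reference is C6-N7 measuring 1.45 Å at the start of the path and O4-H4 measuring 0.99 Å at the start of the path. For the new bonds, the reference is O4-C6 measuring 1.37 Å at the product end of the path and H4-O9 measuring 0.98 Å at the product end. Against these, the optimised structure has 1.96 Å for O4-C6 and 1.11 Å for H4-O9 and 1.53 Å for C6-N7 and 1.34 Å for O4-H4 at the saddle.

Bond orders come next, and bond orders are Wiberg's, taken from GFN2-xTB. At H4 the computation gives an H4-O9 bond order of 0.56 at the saddle point beside an O4-H4 bond order of 0.27. Around C6 the same structure carries an O4-C6 bond order of 0.32 beside a C6-N7 bond order of 0.82.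

How high is this step, and where does its energy finish?

Coordinates and energies rest on OrbMol v2, which is a neural network potential. The potential approximates ωB97M-V/def2-TZVPD. The electronic energies were corrected by a small network taught on like steps at the potential's target DFT level. The zero is the minimum on the reactant side, in gas-phase electronic energy; at the reactant end the molecules form one complex. The step has a barrier of 13.8 kcal/mol. On the balance of the step, the computation gives an energy of reaction of -5.3 kcal/mol from start to end of the path, the products staying together as one complex. The barrier is counted from a single conformer and arrangement of the partners, and a lower one is not ruled out. Electronic energies include no zero-point energy, while a hydrogen moves in this step. Not drawn is a hydrogen bond at all three points, from a hydroxyl hydrogen that stays on its atom to an oxygen (two bonds from O9). At the end of this path the pyridine has left the carbon; a shallow tetrahedral adduct on the way is not ruled out at the reference level.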